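What does it take for `CC(C)/[CH:7]=[S+:1]/[O-:3].FC(F)(F)[CH:4]=[CH2:2]>>CC(C)[C@@H:7]1[S:1][O:3][C@@H:4](C(F)(F)F)[CH2:2]1` to happen, and how high is its barrier?

Start with the bonds. C7-C2 forms and O3-C4 forms: those are the two new bonds. C7-S1 drops to a single bond, and C2-C4 drops to a single bond. No bond breaks outright, so every heavy atom of the two reactants ends up in the product. S1-O3 is drawn as a single bond on both sides of the arrow.

Now look at each reactant in turn. The sulfur compound holds a chain of three atoms, C7, S1 and O3, with a formal plus on S1 and a formal minus on O3. C7 carries one hydrogen and the isopropyl group. S1 stands in the middle, so C7 and O3 are the two ends of the chain, and these ends are the atoms that take on new bonds. The other reactant is an alkene with two different ends: C2 is a methylene end, and C4 carries one hydrogen and the trifluoromethyl group.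

Two ends meet two ends, which leaves two ways of pairing them. The reaction as drawn takes one of these: C7 joins C2, and O3 joins C4. The oxygen thus ends up on the carbon that bears the trifluoromethyl group, and the carbon with the isopropyl group ends up bonded to the methylene carbon.

The product is a five-membered ring that runs C7, S1, O3, C4, C2 and back to C7. S1 and O3 bear no formal charge as drawn, and the ring holds no double bond. C2 stands between the two substituted carbons, and the drawn product fixes the configuration at both C7 and C4.

The step passes through a transition state in which the reacting atoms form a ring of five atoms, and its shape is exo.

No structure was relaxed in a solvent: each number there rests on single points at the gas-phase geometries and is set against the gas phase; energies are electronic, at B3LYP-D3(BJ)/def2-SVP, the barrier counted from the complex of the two partners; 0.5 kcal/mol or less counts as about the same. In the calculation the step has a barrier of 13.1 kcal/mol in the gas phase. For acetonitrile, the conductor-like model raises the barrier by 0.3 kcal/mol; SMD lowers it by 0.4 kcal/mol: both count as about the same as in the gas phase. For toluene, the conductor-like model raises the barrier by 0.2 kcal/mol; SMD lowers it by 0.2 kcal/mol: both count as about the same as in the gas phase. Acetonitrile and toluene leave the barrier about where the other does, 0.1 kcal/mol apart, both in the conductor-like model. Charges are IAO charges.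

The labelled atoms are C7, S1 and O3 of the sulfur compound and C2 and C4 of the alkene: at them C7-C2 forms, O3-C4 forms, C7-S1 drops to a single bond, C2-C4 drops to a single bond, and S1-O3 is the bond drawn single on both sides. At the transition state the labelled atoms bear 0.43 e less charge, signs aside, than at the reactant end of the path. Take 100 steps computed alike whose labelled atoms bear over 0.10 e less charge, signs aside, at the transition state: acetonitrile in the conductor-like model lowers the barrier in 31 of them, leaves it about the same in 36 and raises it in 33; this step is among the 36 with about the same barrier; in SMD acetonitrile leaves this step's barrier about the same. A basis as small as def2-SVP describes oxidised sulfur poorly. B3LYP-D3(BJ)/def2-SVP puts this step's gas-phase barrier too low: on the same geometries ωB97M-V/def2-TZVP gives 21.5 kcal/mol.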